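Start with the drawing alone, and with what sits on the reacting atoms: `CC(=O)[C:2]#[N+:3][O-:4].CC(C)[C:9]#[C:5]C>>CC(=O)[c:2]1[n:3][o:4][c:9](C(C)C)[c:5]1C`. C2 carries an acetyl group, C5 a methyl group and C9 an isopropyl group. O4 stands at the end of the chain C2, N3, O4, with a formal positive charge on N3 and a formal negative charge on O4. As drawn, from left to right, this step is a 1,3-dipolar cycloaddition of a nitrile oxide to an alkyne. Partner A is `CC(=O)[C:2]#[N+:3][O-:4]`, which bears C2, N3 and O4, and partner B is `C[C:5]#[C:9]C(C)C`, which bears C5 and C9. C2-C5 and O4-C9 must form. The product then holds a ring of five atoms: C2, N3, O4, C9 and C5.

What could anyone say from this alone, and how much of it deserves trust? The forecaster reasoned that the acetyl group would lower the frontier orbitals of the dipole and make C2 its more electrophilic end. It reasoned that the filled pi orbital of the alkyne would donate into the empty orbital of the dipole. The forecaster concluded that C2-C5 should be further along than O4-C9 at the transition state. It expected the carbon-carbon distance there to be shorter than the carbon-oxygen distance. The forecaster reasoned that an internal alkyne should react more slowly than a terminal one. It also reasoned that the acetyl group should partly offset that slowness.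

Those are expectations, and each needs a number. How long are the forming bonds at the saddle point? In the calculation, the optimised structure has 2.28 Å for C2-C5 and 2.46 Å for O4-C9 at the transition state. The forecast of 2.24 Å for C2-C5 came out 0.04 Å too short, which counts as a hit. On the oxygen side, the forecast of 2.46 Å for O4-C9 came out exactly right, which counts as a hit. A distance needs a yardstick. The closed ring supplies one, with C2-C5 measuring 1.44 Å at the product end of the path and O4-C9 measuring 1.36 Å.

How far has each bond come? For that question, the charges are IAO charges and the bond orders are of Wiberg's kind, in the IAO basis, at B3LYP-D3(BJ)/def2-SVP. C2-C5 has made 20% of its change in bond order at the transition state, and O4-C9 has made 14% of its change in bond order. Along the path O4-C9 lags behind C2-C5. The blind forecast that C2-C5 would be further along than O4-C9 at the transition state has the numbers leaning in its favour: they put C2-C5 ahead, though not by enough on every measure for a firm call. What remains of the triple bonds as drawn? The transition state has C2-N3 with a bond order of 2.05 at the transition state and C5-C9 with a bond order of 2.55.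

Where on the road does this point lie, and is there a stop along the way? The two forming bonds have made 17% of their change in bond order on average, and the transition state is early. The path runs in one stage.

Only now can the height be asked about, and first it must be clear what is being counted. Here the level is PBE0-D3(BJ)/def2-TZVP//B3LYP-D3(BJ)/def2-SVP in the gas phase and the energies are given in electronic energy, unless something else is named; a barrier is counted from the separated molecules. The computed answer is a barrier in electronic energy above the separated molecules at PBE0-D3(BJ)/def2-TZVP//B3LYP-D3(BJ)/def2-SVP in the gas phase that comes to 12.0 kcal/mol. The blind forecast of 13.5 kcal/mol for the barrier in electronic energy above the separated molecules at PBE0-D3(BJ)/def2-TZVP//B3LYP-D3(BJ)/def2-SVP in the gas phase came out 1.5 kcal/mol too high, which counts as a hit.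

What does it cost to bend each partner into shape, and what comes back once they meet? The 16.9 kcal/mol of electronic energy to distort partner A, the 7.6 kcal/mol of electronic energy to distort partner B and the electronic interaction energy of -15.8 kcal/mol between them add up to the barrier of 8.7 kcal/mol in electronic energy above the separated molecules at B3LYP-D3(BJ)/def2-SVP in the gas phase. Of the two partners, which asks for the smaller payment? The electronic distortion energy of partner B at B3LYP-D3(BJ)/def2-SVP in the gas phase, 7.6 kcal/mol, is smaller than that of partner A, 16.9 kcal/mol.

Where does the step end once the ring has closed? The calculation gives a reaction energy in electronic energy between the separate, relaxed molecules of the two sides at PBE0-D3(BJ)/def2-TZVP//B3LYP-D3(BJ)/def2-SVP in the gas phase that comes to -86.8 kcal/mol.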